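How far can someone get with this step from the structures alone, and how close does that come to the calculation?

Let us go through it slowly. The forecaster could see the structures, the bonds that change, the level and the medium. It could see no number of the calculation. What lay before it was this step: `C[S@@:6]([CH2:3][C:1](c1ncco1)=[CH2:5])=[O:2]>>C[S:6][O:2][CH2:5][C:1](c1ncco1)=[CH2:3]`.

The step drawn here, read from left to right, is a [2,3]-sigmatropic rearrangement of an allylic sulfoxide or selenoxide (the Mislow-Evans type).

Read the drawing with me, atom by atom. On the left, S6 carries a methyl group, the oxygen O2 and the methylene carbon C3. C3 is joined to C1, and C1 bears the oxazole ring and a double bond to the methylene end C5. On the right, O2 stands between S6 and C5, and the double bond lies between C1 and C3. The methyl group stays on S6, and the oxazole ring stays on C1. Five changes can be read from this drawing. C5-O2 forms and C3-S6 breaks. C1-C3 rises to a double bond, and C5-C1 drops to a single bond. S6-O2 also drops to a single bond.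

Now follow the forecaster's thinking. The forecaster reasoned that the step would be one cyclic shift through the five atoms S6, O2, C5, C1 and C3. It reasoned that the three allyl carbons should form a delocalized array in that ring. The forecaster thought that the oxazole ring on C1 should stabilize this array and lower the barrier a little. It reasoned that a cyclic, weakly polar transition state should set the barrier, and that the ring should trim it slightly. For the geometry, the forecaster expected C3-S6 to be stretched well beyond its normal length. It expected C5-O2 to be still long at that point. The forecaster inferred that both bonds should have come roughly equally far, and that the transition state would be central.

With the forecast laid out, we can turn to the calculation, one question at a time.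

What follows is electronic energy at ωB97M-V/def2-TZVP on geometries from B3LYP-D3(BJ)/def2-SVP in the gas phase wherever nothing else is named, with each barrier counted from the minimum at the reactant end of the path.

Start with the step as a whole: the calculation has a 3.6 kcal/mol reaction energy in electronic energy between the minima at the two ends of the path at ωB97M-V/def2-TZVP//B3LYP-D3(BJ)/def2-SVP in the gas phase. The next question is how high the pass stands, and here the answer is a 26.4 kcal/mol barrier in electronic energy above the minimum at the reactant end of the path at ωB97M-V/def2-TZVP//B3LYP-D3(BJ)/def2-SVP in the gas phase. The blind forecast of 23.0 kcal/mol for the barrier in electronic energy above the minimum at the reactant end of the path at ωB97M-V/def2-TZVP//B3LYP-D3(BJ)/def2-SVP in the gas phase lies 3.4 kcal/mol under the calculated value.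

Now look at the two bonds that carry the rearrangement, beginning with the one that breaks. It begins with a C3-S6 distance of 1.87 Å at the reactant end of the path, and the optimised structure of the pass has a C3-S6 distance of 2.42 Å at the transition state. The forecast of 2.32 Å for C3-S6 is 0.10 Å shorter than the calculated value and counts as a hit.

Turn next to the new bond, and read it from its far end. It ends up with a C5-O2 distance of 1.43 Å at the product end of the path. Back along the path, the optimised structure has a C5-O2 distance of 2.03 Å at the transition state. The forecast of 2.08 Å for C5-O2 is 0.05 Å longer than the calculated value and counts as a hit.

Lengths are one way to follow the bonds, and two further kinds of number help us here. The charges are IAO charges and the bond orders are of Wiberg's kind, in the IAO basis, at B3LYP-D3(BJ)/def2-SVP.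

Take the charges in pairs, each atom beside itself. On the sulfur, the calculation has S6 with a charge of 1.05 e at the reactant end of the path and then S6 with a charge of 0.69 e at the transition state. On the oxygen, the pair is O2 with a charge of -0.87 e at the reactant end of the path and then O2 with a charge of -0.68 e at the transition state. The two methylene ends come next, with C3 with a charge of -0.38 e at the reactant end of the path and then C3 with a charge of -0.27 e at the transition state. The other end has C5 with a charge of -0.26 e at the reactant end of the path and then C5 with a charge of -0.15 e at the transition state.

How far have the bonds come? The two bonds drawn as forming and breaking show a bond order of 0.39 for C5-O2 and a bond order of 0.40 for C3-S6. The remaining three on our list show a bond order of 1.38 for C1-C3, a bond order of 1.41 for C5-C1 and a bond order of 1.16 for S6-O2. Set against the ends of the path, C5-O2 has covered 40% of the way to its product bond order, and C3-S6 has covered 52% of the way to its product bond order. On average the two forming and breaking bonds stand at 46% of their change in bond order. The pair has a synchronicity of 0.87 at the transition state. The path runs in one stage.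

On the look of the transition state, the blind forecast that the transition state would be central holds: the transition state is central.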